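`C[C:2]1=[CH:6][C@@H:9](OC(F)(F)F)[O:4]1`

The bonds at issue are O4-C9, O4-C2, C6-C9 and C2-C6, all of them between the labelled atoms of the reaction `C[C:2]1=[CH:6][C@@H:9](OC(F)(F)F)[O:4]1>>C[C:2](/[CH:6]=[CH:9]\OC(F)(F)F)=[O:4]`. The step drawn here, read from left to right, is a four-electron ring opening of a 2H-oxete. The reactant `C[C:2]1=[CH:6][C@@H:9](OC(F)(F)F)[O:4]1` is a four-membered ring of O4, C2, C6 and C9, with a double bond between C2 and C6 and O4 as the one ring oxygen. The product `CC(=O)/C=C\OC(F)(F)F` is an open chain, an enone: a methyl ketone whose carbonyl carbon carries an alkene.

Read from reactant to product, O4-C9 breaks. O4-C2 rises to a double bond, and C6-C9 rises to a double bond. C2-C6 drops to a single bond. The atoms of O4-C2, C6-C9 and C2-C6 remain bonded to each other in both structures. The two drawn ends establish which bonds differ between them, and they are silent on the state of each bond at any point on the path between those ends.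

What the step bears at these atoms can also be read from the drawings. C2 carries a methyl group, and that group remains on C2 in the product, where C2 is the carbonyl carbon and O4 the carbonyl oxygen. C6 carries one hydrogen and stands between C2 and C9 in both structures. C9 carries one hydrogen and a trifluoromethoxy group, attached through its oxygen. In the reactant, C9 therefore bears two oxygens, O4 and the oxygen of the trifluoromethoxy group, and it is the one stereocentre of the molecule. In the product, C9 is an alkene carbon that bears the trifluoromethoxy group alone among those two oxygens, and the stereocentre is gone. The alkene of the product is drawn cis: C2 on C6 and the trifluoromethoxy oxygen on C9 stand on the same side of C6-C9.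

How far a bond has come means the share that it has made of its change in Wiberg bond order between the path's two ends; energies are electronic, at B3LYP-D3(BJ)/def2-SVP, in the gas phase, counted from the minimum at the reactant end of the path. 30.5 kcal/mol up to the saddle point, -22.2 kcal/mol from end to end of the path. The saddle point in numbers: O4-C9 2.11 Å (bond order 0.39). The breaking bond has come 61% of its way at the saddle point; the 209 steps of its class computed alike show a median of 48%, eight of ten between 45% and 57%: this step lies over the upper end of that span. Halved at the median of their reaction energies, -27.6 kcal/mol, these steps show a median of 48% at the saddle points of the more downhill half and of 50% in the other half: 2 points apart, the more downhill half the less far along, but step by step the tie is weak (a correlation of +0.23 between reaction energy and progress; under +0.50): in this class the two halves do not part clearly; this step is of the less downhill half. Beside two other classes computed alike, from the most downhill on, each with its median reaction energy and the median of how far the bonds have come at its saddle points: a 1,3-dipolar cycloaddition of a nitrile oxide to an alkene, 1,461 steps: -34.6 kcal/mol, 26%; this step's class, 209 steps: -27.6 kcal/mol, 48%; a retro-hetero-Diels-Alder loss of carbon dioxide from a 3,6-dihydro-2-pyranone to a diene, 409 steps: -0.4 kcal/mol, 53%. Eight of ten or more of the steps of this step's class keep within 9 points of its median; allow for as much on a next step of the class. At the more reliable ωB97M-V/def2-TZVP the median reaction energy for the 1,3-dipolar cycloaddition of a nitrile oxide to an alkene would be about -45 kcal/mol in place of -34.6 kcal/mol.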